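Bonds to make and break, by atom label, for this step: `COC(=O)[c:9]1c(=O)o[cH:1][cH:7][cH:6]1.C[C:2](Br)=[CH2:8]>>COC(=O)[C@:9]12C(=O)O[C@H:1]([CH:7]=[CH:6]1)[CH2:8][C@:2]2(C)Br`. As drawn, from left to right, this step is a Diels-Alder reaction of a 2-pyrone with an alkene. The new bonds are C9-C2 and C1-C8, and the drawing has no atom leaving its partner.

Left side, molecule by molecule. The pyrone `COC(=O)[c:9]1[cH:6][cH:7][cH:1]oc1=O` is a cyclic ester: a six-membered ring of five carbons and one oxygen, with a carbonyl carbon next to that oxygen. C9 is bonded to that carbonyl carbon and carries a methyl ester group. C1 is bonded to the ring oxygen and carries one hydrogen. C7 and C6 link C1 back to C9, each with one hydrogen. The alkene `[CH2:8]=[C:2](C)Br` has its double bond between C2 and C8: C2 carries a methyl group and a bromine, C8 two hydrogens.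

Right side: one molecule, the bicyclic lactone `COC(=O)[C@:9]12[CH:6]=[CH:7][C@H:1]([CH2:8][C@:2]1(C)Br)OC2=O`. C2-C8 drops to a single bond. In the pyrone ring, C9-C6 and C7-C1 each drop to a single bond, and C6-C7 rises to a double bond. C9 now has four carbon neighbours: C6, C2, the ester carbon and the ring carbonyl carbon. C1 has the ring oxygen, C7, C8 and one hydrogen around it. C2 bears C9, C8, the methyl group and the bromine, and C8 is a methylene between C1 and C2. C9 and C1 are the bridgeheads, linked through C6 and C7, through C2 and C8, and through the carbonyl carbon and ring oxygen of the lactone.

Each reaction energy is taken between the separate, relaxed molecules of the two sides; both levels are run on one set of geometries, from B3LYP-D3(BJ)/def2-SVP; all energies are electronic energies in the gas phase. For this step the calculation gives a reaction energy of -23.3 kcal/mol at B3LYP-D3(BJ)/def2-SVP and of -15.7 kcal/mol at B3LYP-D3(BJ)/def2-TZVP: the reaction energy shifts by +7.6 kcal/mol. Over 317 counted steps of this class, the shift has a median of +7.0 kcal/mol, eight of ten from +6.2 kcal/mol to +8.4 kcal/mol; this step, one of those counted, lies inside that span. On a further step of the class, the class's rule gives its reaction energy at B3LYP-D3(BJ)/def2-TZVP as the one at B3LYP-D3(BJ)/def2-SVP plus 7.0 kcal/mol, with a margin of 1.4 kcal/mol (how far the span above reaches from its median); such a margin covers the move from one level to the other and says nothing of the error left at the second. Applied to this step, the rule turns -23.3 kcal/mol into -16.3 kcal/mol (plus 7.0 kcal/mol), where B3LYP-D3(BJ)/def2-TZVP gives -15.7 kcal/mol, 0.6 kcal/mol away, inside the margin. On the same geometries the more reliable ωB97M-V/def2-TZVP gives this step a reaction energy of -28.2 kcal/mol.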